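Describe how the step `[SH-:2].CC(C)C[S@@+:1](C)[CH3:6]>>[SH:2][CH3:6].CC(C)C[S:1]C` runs from the reactant end to the product end, with its transition state and its barrier.

The bond S2-C6 has to form, and the bond C6-S1 has to break. All other bonds stay as drawn. The left side holds two partners. The anion `[SH-:2]` is a single sulfur atom, S2, with one hydrogen and a negative formal charge. The cation `CC(C)C[S+:1](C)[CH3:6]` has its positive formal charge on S1, and S1 bears the methyl carbon C6, a second methyl group and an isobutyl group. The right side holds two neutral molecules. In `[CH3:6][SH:2]` the methyl carbon C6 is bonded to S2, which keeps its hydrogen. In `C[S:1]CC(C)C` S1 keeps its bonds to the second methyl group and to the methylene end of the isobutyl group. The carbon C6 carries three hydrogens on both sides of the arrow. The sum of the formal charges is zero on both sides. So a methyl group passes from S1 to S2, and the task comes down to the two bonds at C6.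

The step drawn here, read from left to right, is a bimolecular nucleophilic substitution at an onium salt by an anion.

In this answer, by bond order is meant the Wiberg bond order in the IAO basis. As for energies, unless something else is named, barriers are counted from the complex of the two partners and given in electronic energy, in a conductor-like polarizable continuum model of acetonitrile, at B3LYP-D3(BJ)/ma-def2-SVP (with p functions on hydrogen); the geometries were optimised in that medium too.

Along the path the bonds change in one stage. The atoms to watch are S2 of the anion, the methyl carbon C6 and S1 of the cation, and the two bonds to watch are S2-C6 and C6-S1. 3% into the stretch of the path in which the bonds change, the electronic energy at B3LYP-D3(BJ)/ma-def2-SVP (with p functions on hydrogen) in a conductor-like polarizable continuum model of acetonitrile stands at 7.1 kcal/mol above the complex of the two partners; S2-C6 is 2.93 Å long (bond order 0.07), C6-S1 is 1.87 Å long (0.92).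

Where does the transition state lie? The transition state is reached at 44% of the stretch of the path in which the bonds change. Is this transition state early, central or late? Early or late is judged here by the bond orders: on average the two forming and breaking bonds have come 46% of their way at the transition state (early under 40%, late over 60%), which makes it central; the place on the way, in per cent of the stretch, is a second measure. How high is the barrier? The calculation gives an 18.0 kcal/mol barrier at B3LYP-D3(BJ)/ma-def2-SVP (with p functions on hydrogen) in a conductor-like polarizable continuum model of acetonitrile, in electronic energy, above the complex of the two partners. Beside it stands a 23.7 kcal/mol barrier at ωB97M-V/def2-TZVP//B3LYP-D3(BJ)/ma-def2-SVP (with p functions on hydrogen) in a conductor-like polarizable continuum model of acetonitrile, in electronic energy, above the complex of the two partners.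

The bonds to read once more are S2-C6 and C6-S1. 98% into the stretch of the path in which the bonds change, the electronic energy at B3LYP-D3(BJ)/ma-def2-SVP (with p functions on hydrogen) in a conductor-like polarizable continuum model of acetonitrile stands at 4.7 kcal/mol below the complex of the two partners; S2-C6 is 1.98 Å long (bond order 0.95), C6-S1 is 2.82 Å long (0.05). From the point at 98% of that stretch the energy has 9.6 kcal/mol yet to fall to the minimum at the product end of the path. The step has a reaction energy of -14.3 kcal/mol at B3LYP-D3(BJ)/ma-def2-SVP (with p functions on hydrogen) in a conductor-like polarizable continuum model of acetonitrile, in electronic energy, between the minima at the two ends of the path.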